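The reactant is a six-membered ring that holds an oxygen atom, a carbon-nitrogen double bond, two methylene groups and a carbon bearing a hydroxyl group. The product is an open chain that ends in a carbon-nitrogen-carbon unit with formal charges.

`O[C@H:5]1COC=[N:8][CH2:6]1>>O[CH2:5]COC=[N+:8]=[CH-:6]`

As drawn, C5-H6 forms, while C6-H6 and C5-C6 break.

The Wiberg bond orders (IAO basis, at B3LYP-D3(BJ)/def2-SVP) of the bonds that change, each at the reactant end of the path, at the transition state and at the product end: C5-H6 0.00, 0.31, 0.93; C6-H6 0.94, 0.61, 0.00; C5-C6 0.98, 0.42, 0.00; N8-C6 1.01, 1.38, 1.92.

C5-C6 is the ring bond between the carbon that bears the hydroxyl group and the methylene carbon beside the nitrogen, and C5-H6 joins the migrating hydrogen to that hydroxyl-bearing carbon. In the calculation, of the bonds that form or break, C5-C6, which breaks, has come furthest at the transition state, 57% of its change in bond order, and C5-H6, which forms, least, 33%.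

Over the bonds that form or break (C5-H6, C6-H6 and C5-C6), and not over those that only change their order, the synchronicity at the transition state comes to 0.81; at 1 all of them would have gone through the same share of their change in bond order.

The IAO charges on the named atoms, at B3LYP-D3(BJ)/def2-SVP, in e, again at the reactant end of the path, the transition state and the product end: N8 -0.34, -0.22, -0.09; C6 -0.16, -0.26, -0.22; H6 0.14, 0.15, 0.11; C5 0.08, 0.02, -0.03.

N8 is the ring nitrogen, drawn with a double bond to the carbon that carries the ring oxygen. N8 is bonded to C6 and sits next to the C5-C6 bond. According to the computed charges, the largest shift toward positive charge among the named atoms on the way to the transition state is N8's: 0.12 e.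

About half of the shift in charge on the named atoms is done by the transition state.

For the opening of the ring at C5-C6 with the passage of H6 to C5, the calculation gives a 92.0 kcal/mol barrier in electronic energy above the minimum at the reactant end of the path at ωB97M-V/def2-TZVP//B3LYP-D3(BJ)/def2-SVP in the gas phase.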